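Start with what sits on the reacting atoms. In `COC[NH2+:7][BH3-:9]` the nitrogen N7 carries a methoxymethyl group, a second hydrogen besides H7, and the boron B9. That boron holds three hydrogens, one of them H9. As drawn, N7 has a formal plus charge and B9 a formal minus charge. In `C/[N:4]=[CH:5]/c1ccoc1` the nitrogen N4 carries a methyl group and is double-bonded to C5. That carbon holds one hydrogen and a furan ring, a five-membered ring with one oxygen.

The step as drawn is `COC[NH2+:7][BH3-:9].C/[N:4]=[CH:5]/c1ccoc1>>COC[NH:7][BH2:9].C[NH:4][CH2:5]c1ccoc1`.

As drawn, from left to right, this step is a transfer of two hydrogens from an amine borane to an imine.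

Reading across the arrow, H7 moves from N7 to N4, and H9 moves from B9 to C5. Two bonds form, H7-N4 and H9-C5. Two bonds break, H7-N7 and B9-H9. C5-N4 drops to a single bond. On the right, N7 and B9 are still joined, both formal charges are gone, and the imine has become a secondary amine.

The saddle point and the minima on both sides were optimised at B3LYP-D3(BJ)/def2-SVP in gas phase. Every other level here is a single point on those structures. As a synthetic chemist, I want to ask two things. How high is the barrier for this hydrogen transfer? And how much does that number depend on the level I pick? Unless something else is named, an energy here is an electronic energy at B3LYP-D3(BJ)/def2-SVP in the gas phase and a barrier is counted from the separated molecules.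

Take the shifts one level at a time. In the calculation, in electronic energy in the gas phase, the change from B3LYP-D3(BJ)/def2-SVP to B3LYP/6-31G(d)//B3LYP-D3(BJ)/def2-SVP raises the barrier, counted from the separated molecules, by 11.2 kcal/mol. Next, in electronic energy in the gas phase, the change from B3LYP-D3(BJ)/def2-SVP to PBE0-D3(BJ)/def2-TZVP//B3LYP-D3(BJ)/def2-SVP raises the barrier, counted from the separated molecules, by 1.9 kcal/mol. After that, in electronic energy in the gas phase, the change from B3LYP-D3(BJ)/def2-SVP to ωB97X-D/def2-SVP//B3LYP-D3(BJ)/def2-SVP raises the barrier, counted from the separated molecules, by 1.7 kcal/mol. Finally, in electronic energy in the gas phase, the change from B3LYP-D3(BJ)/def2-SVP to M06-2X/6-311+G(d,p)//B3LYP-D3(BJ)/def2-SVP raises the barrier, counted from the separated molecules, by 5.0 kcal/mol.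

What, then, are the barriers themselves? The optimised saddle point has a barrier that comes to 8.0 kcal/mol above the separated molecules, in electronic energy at B3LYP-D3(BJ)/def2-SVP in the gas phase. The calculation then gives a barrier that comes to 19.2 kcal/mol above the separated molecules, in electronic energy at B3LYP/6-31G(d)//B3LYP-D3(BJ)/def2-SVP in the gas phase. Next comes a barrier that comes to 9.9 kcal/mol above the separated molecules, in electronic energy at PBE0-D3(BJ)/def2-TZVP//B3LYP-D3(BJ)/def2-SVP in the gas phase. Then there is a barrier that comes to 9.7 kcal/mol above the separated molecules, in electronic energy at ωB97X-D/def2-SVP//B3LYP-D3(BJ)/def2-SVP in the gas phase. The closing entry is a barrier that comes to 13.0 kcal/mol above the separated molecules, in electronic energy at M06-2X/6-311+G(d,p)//B3LYP-D3(BJ)/def2-SVP in the gas phase.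

What is the energy change from the separate starting molecules to the separate products? The minima on both sides give a reaction energy that comes to -23.3 kcal/mol between the separate, relaxed molecules of the two sides, in electronic energy at B3LYP-D3(BJ)/def2-SVP in the gas phase. Then comes a reaction energy that comes to -21.4 kcal/mol between the separate, relaxed molecules of the two sides, in electronic energy at B3LYP/6-31G(d)//B3LYP-D3(BJ)/def2-SVP in the gas phase. Next stands a reaction energy that comes to -23.1 kcal/mol between the separate, relaxed molecules of the two sides, in electronic energy at PBE0-D3(BJ)/def2-TZVP//B3LYP-D3(BJ)/def2-SVP in the gas phase. After it comes a reaction energy that comes to -26.5 kcal/mol between the separate, relaxed molecules of the two sides, in electronic energy at ωB97X-D/def2-SVP//B3LYP-D3(BJ)/def2-SVP in the gas phase. The closing entry is a reaction energy that comes to -26.0 kcal/mol between the separate, relaxed molecules of the two sides, in electronic energy at M06-2X/6-311+G(d,p)//B3LYP-D3(BJ)/def2-SVP in the gas phase.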